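Student: How high is the barrier when these two molecules close a ring, and what does the transition state look like?

Let us begin with what a forecaster could see, and what it had to do without. It had the drawn structures, the bonds that change, the method and the medium. It had no energy, no length and no bond order from the calculation. The reaction as drawn is `COC(=O)[C:6](C#N)=[N+:3]=[N-:8].CO[CH:7]=[CH2:1]>>COC(=O)[C@@:6]1(C#N)[N:3]=[N:8][C@H:7](OC)[CH2:1]1`. To fix the names, partner A is `COC(=O)[C:6](C#N)=[N+:3]=[N-:8]`, which bears N3, C6 and N8, and partner B is `[CH2:1]=[CH:7]OC`, which bears C1 and C7. C6 carries an ester group and a cyano group, and it is joined to N3, which is joined to the terminal N8. In the other molecule a methoxy group stands on C7, and C1 is the methylene end. The bonds C6-C1 and N8-C7 form, so a ring closes. The product ring as drawn holds three carbon atoms and two nitrogen atoms.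

From these structures the forecaster reasoned as follows. The forecaster judged C6 to be very electron-poor because of its two groups, and it thought the whole of that molecule to be a good acceptor. The forecaster pictured the methoxy group pushing electron density onto C1, and it thought that C7 would be left as the more positive end. It reasoned that C6 would reach for C1 while N8 would close onto C7 later, because positive character at C7 should be cheap beside the oxygen. The forecaster therefore expected the carbon-carbon contact to be much tighter than the nitrogen-carbon contact at the saddle point. The forecaster thought the two molecules a good pair of donor and acceptor, so the climb from their complex should be low. It also expected the transition state to come early.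

Now to the calculation, starting with geometry. The reacting atoms form a ring of five atoms at the saddle point, with the ester carbonyl group s-cis to the C6-N3 double bond. The optimised structure has a C6-C1 distance of 2.19 Å at the transition state. The forecast of 2.20 Å for C6-C1 came out 0.01 Å too long, which counts as a hit. For the other new bond the same structure shows an N8-C7 distance of 2.17 Å. On this second distance, the forecast of 2.85 Å for N8-C7 came out 0.68 Å too long.

The next question is how far the bonds have come. A word on conventions is needed here: the bond orders are of Wiberg's kind, in the IAO basis and the charges are IAO charges, at B3LYP-D3(BJ)/def2-SVP. In the computed bond orders, the bond order of C6-C1 at the transition state, 0.37, and that of N8-C7, 0.35, are about the same. Counted as progress, on average the two forming bonds stand at 38% of their change in bond order at the transition state. As for the place of the saddle point on the path, the blind forecast that the transition state would be early holds: the transition state is early.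

Now the energies, and their convention: what follows is enthalpy at ωB97M-V/def2-TZVP on geometries from B3LYP-D3(BJ)/def2-SVP in the gas phase wherever nothing else is named, with each barrier counted from the complex of the two partners. It helps to split the climb into what each molecule pays and what they get back. In that split, the 28.8 kcal/mol of electronic energy to distort partner A, the 11.2 kcal/mol of electronic energy to distort partner B and the electronic interaction energy of -20.5 kcal/mol between them add up to the barrier of 19.5 kcal/mol in electronic energy above the separated molecules at B3LYP-D3(BJ)/def2-SVP in the gas phase. The ring closure ends with a -22.1 kcal/mol reaction energy in enthalpy between the minima at the two ends of the path at ωB97M-V/def2-TZVP//B3LYP-D3(BJ)/def2-SVP in the gas phase. For your question on the height, the calculation gives a 28.4 kcal/mol barrier in enthalpy above the complex of the two partners at ωB97M-V/def2-TZVP//B3LYP-D3(BJ)/def2-SVP in the gas phase. Against that number, the blind forecast of 11.0 kcal/mol for the barrier in enthalpy above the complex of the two partners at ωB97M-V/def2-TZVP//B3LYP-D3(BJ)/def2-SVP in the gas phase came out 17.4 kcal/mol too low.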